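Groups at the reacting atoms first, straight from the drawing: `CC(C(C)C)=[C:7]=[O:1].CO[C:4](C)=[C:2]=O>>CO[C@:4]1(C)/[C:7](=C(\C)C(C)C)[O:1][C:2]1=O`. In the isopropyl ketene, C7 is the middle carbon of the ketene unit, doubly bonded to O1 and to an outer carbon, and that outer carbon carries a methyl group and an isopropyl group. In the methoxy ketene, C2 is the middle carbon, doubly bonded to an unlabelled oxygen, and C4 is the outer carbon, carrying a methoxy group and a methyl group directly.

The step drawn here, read from left to right, is a [2+2] cycloaddition of two ketenes to a 4-alkylidene beta-lactone (the diketene type).

From the isopropyl ketene, the atoms that react are C7 and O1, its middle carbon and its oxygen. From the methoxy ketene, they are C4 and C2, its outer carbon and its middle carbon. Two bonds form, each joining one molecule to the other. C4-C7 forms between the carbon with the methoxy group and the middle carbon of the isopropyl ketene. C2-O1 forms between the middle carbon of the methoxy ketene and the oxygen of the isopropyl ketene. Within the molecules, C4-C2 drops to a single bond, and C7-O1 drops to a single bond.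

The product has a new ring of four members: C4, C7, O1 and C2. C4 now bears the methoxy group, the methyl group and two ring bonds, and it is drawn as a stereocentre with a defined configuration. C7 bears a double bond outside the ring, to the carbon with the methyl and isopropyl groups. C2 bears a double bond outside the ring, to the unlabelled oxygen. O1 is the ring oxygen, between C7 and C2.

Both barriers count from the separated molecules, at B3LYP-D3(BJ)/def2-SVP in the gas phase, with geometries and harmonic frequencies of that level; in this class two molecules meet at the saddle point. The energy that vibrations keep at absolute zero, the zero-point energy, differs between starting point and saddle point: that difference is added. A correction of +1.1 kcal/mol leads from 13.0 kcal/mol in electronic energy to 14.1 kcal/mol with zero-point energy. 272 reactions counted for the class: a median correction of +1.3 kcal/mol, four in five between +0.8 kcal/mol and +1.9 kcal/mol. For a further reaction of the class: its electronic barrier plus 1.3 kcal/mol, margin 0.6 kcal/mol: enough in at least four of five counted reactions. 13.0 kcal/mol plus 1.3 kcal/mol makes 14.3 kcal/mol; computed: 14.1 kcal/mol; the gap, 0.2 kcal/mol, lies inside the margin.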